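Which bonds change between the labelled atoms of the step `COC(OC)/[CH:4]=[CH:9]/[CH2:1][S@+:8](C)[CH2-:5]>>COC(OC)[C@H:4]([CH2:5][S:8]C)[CH:9]=[CH2:1]`, and what barrier does the calculation give for it? In the reactant, C4 bears one hydrogen and a dimethoxymethyl group, and a double bond, drawn trans, joins it to C9, which bears one hydrogen and the methylene carbon C1. C1 is bonded to the sulfur S8, which has three carbon neighbours: C1, a methyl group and the methylene carbon C5. S8 bears a positive formal charge and its neighbour C5 a negative one, and the molecule is neutral overall. The step drawn here, read from left to right, is a [2,3]-sigmatropic rearrangement of an allylic sulfonium or ammonium ylide.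

C5 and C4 are linked in the reactant through the chain of S8, C1 and C9, with no bond between them. In this step the C4-C5 bond forms and the C1-S8 bond breaks. The C9-C1 bond rises to a double bond, and the C4-C9 bond drops to a single bond. S8 keeps its methyl group and its link to C5. The two methoxy groups and the carbon that holds them take part in none of these changes. At the saddle point, the reacting atoms C4, C9, C1, S8 and C5 form a ring of five atoms.

The product `[CH2:1]=[CH:9][C@@H:4]([CH2:5][S:8]C)C(OC)OC` carries no formal charges. Its new carbon-carbon bond makes C4 a stereocentre as drawn, bearing one hydrogen, the dimethoxymethyl group, a vinyl group made up of C9 and C1, and C5, which now holds the neutral sulfur with its methyl group.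

Electronic energies in the gas phase, barriers from the reactant at its lowest located minimum; both levels on geometries from B3LYP-D3(BJ)/def2-SVP. This step's barrier is 3.1 kcal/mol at M06-2X/def2-TZVP and 3.5 kcal/mol at ωB97M-V/def2-TZVP: it moves by +0.4 kcal/mol. The 31 steps of its class computed alike show +1.0 kcal/mol in the median for that change, eight of ten between +0.5 kcal/mol and +1.5 kcal/mol: this step lies under the lower end of that span. The barrier at M06-2X/def2-TZVP with the class's median added came within 0.5 kcal/mol of the barrier at ωB97M-V/def2-TZVP in eight of ten or more of these steps: allow for as much on a next step of the class. This step's own sum, 4.1 kcal/mol, misses its barrier at ωB97M-V/def2-TZVP by 0.6 kcal/mol: more than the allowance; with nothing added the two barriers lie 0.4 kcal/mol apart; this step is itself among the 31 steps counted.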